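The bonds that have to be made and broken are named by the atom labels of the reaction `COC(=O)[C@:2]12[C@](C)([N+](=O)[O-])C[C@H:7]([CH:8]=[N:4]1)[N:9]=[N:5]2>>COC(=O)[C:2]1=[N:4][CH:8]=[CH:7]C[C@@]1(C)[N+](=O)[O-].[N:9]#[N:5]`. The step drawn here, read from left to right, is a retro-Diels-Alder loss of dinitrogen from the bicyclic adduct of an azine and an alkene. The reactant `COC(=O)[C@@:2]12[N:4]=[CH:8][C@@H:7](C[C@@]1(C)[N+](=O)[O-])[N:9]=[N:5]2` is a bicycle with C2 and C7 as its bridgeheads, and three bridges of two atoms each run between them: N4 and C8, joined by a double bond; N5 and N9, joined by a double bond; and a saturated two-carbon bridge. Every ring of the bicycle has six members. C2 bears the methyl ester group and is bonded to N4, to N5 and to the carbon of the saturated bridge that carries a methyl group and a nitro group. C7 bears one hydrogen and is bonded to C8, to N9 and to the methylene end of that bridge. Two bonds break, C2-N5 and N9-C7, and no bond forms between atoms that were unbonded in the reactant. N5-N9 rises to a triple bond and leaves as dinitrogen, `N#N`. C2-N4 rises to a double bond, C8-N4 drops to a single bond, and C7-C8 rises to a double bond. The product `COC(=O)[C:2]1=[N:4][CH:8]=[CH:7]C[C@@]1(C)[N+](=O)[O-]` is a single six-membered ring in which the new double bonds C2-N4 and C7-C8 are linked through the single bond C8-N4; C2 and C7 are no longer stereocentres. Gas phase, electronic energies, barriers from the reactant at its lowest located minimum; the geometries come from B3LYP-D3(BJ)/def2-SVP. 7.7 kcal/mol at M06-2X/def2-TZVP, 9.0 kcal/mol at ωB97M-V/def2-TZVP: this step's barrier moves by +1.3 kcal/mol between the two. Among the 376 steps of its class computed alike the median move is +1.3 kcal/mol; between +1.2 kcal/mol and +1.5 kcal/mol lie eight of ten: this step lies inside that span. For a next step computed alike expect the barrier at ωB97M-V/def2-TZVP within 0.2 kcal/mol of its barrier at M06-2X/def2-TZVP plus the class's median: in the class itself that held for eight of ten or more of the steps. Taken as it is, this step's barrier at M06-2X/def2-TZVP misses the one at ωB97M-V/def2-TZVP by 1.3 kcal/mol; the class's median added gives a sum of 9.0 kcal/mol, 0.0 kcal/mol away: within the allowance. This step is itself among the 376 steps counted.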